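`C[c:1]1[cH:5][c:8](N)[nH][c:7]1C`

Let me start with what the two reactions share. In both you have a five-membered ring holding one nitrogen, with methyl groups on C1 and C7 and a lone hydrogen on C5. In both, the same thing happens: C8-C7 forms across the ring. C8 and C7 are each already joined to the ring nitrogen, so the new bond closes a ring of three atoms, fused to a four-membered ring made of C1, C5, C8 and C7. Here is the amino member written out with its labels: `C[c:1]1[cH:5][c:8](N)[nH][c:7]1C>>C[C:1]1=[CH:5][C@@:8]2(N)N[C@@:7]12C`.

Now, what is changed? One group, the one on C8. The amino member starts from `C[c:1]1[cH:5][c:8](N)[nH][c:7]1C`, the hydroxy member from `C[c:1]1[cH:5][c:8](O)[nH][c:7]1C`. Where does that group sit relative to the reacting atoms? Directly on one of them: C8 is an end of the new bond.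

That leaves you with three questions. How high is the climb to the transition state in each case? How far has the new bond come there? And where does the step end?

Take the climb. You need a convention for the energies, and it is this one: barriers are counted from the minimum at the reactant end of the path; unless something else is named they are given in electronic energy, in the gas phase, at ωB97M-V/def2-TZVP//B3LYP-D3(BJ)/def2-SVP. With that settled, the calculation gives one clear statement on the swap of groups: the barrier in electronic energy above the minimum at the reactant end of the path at ωB97M-V/def2-TZVP//B3LYP-D3(BJ)/def2-SVP in the gas phase of the hydroxy member and that of the amino member lie 0.5 kcal/mol apart, which counts as about the same.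

Next, look at the transition state itself. The group stands on C8. The bond to ask about is C8-C7. A word on the yardstick comes in here: the bond orders are of Wiberg's kind, in the IAO basis, at B3LYP-D3(BJ)/def2-SVP. How long is this bond at the saddle point, and what part of its change is done? According to the calculation, the two members are about the same in the C8-C7 distance and the share of its change in bond order that C8-C7 has made, all at the transition state. And where along the path does the saddle point lie? The calculation finds that the transition state is early in both members.

Then the end of the step. Both products carry the three-membered ring, with the varied group still on C8. What does the calculation give for the two end points? Here the reaction energy in electronic energy between the minima at the two ends of the path at ωB97M-V/def2-TZVP//B3LYP-D3(BJ)/def2-SVP in the gas phase for the amino member, 70.9 kcal/mol, is higher than that for the hydroxy member, 69.3 kcal/mol.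

One more look, this time at the energies that belong to the geometries' own level, so that you can set them beside the ones above yourself. For the one case the calculation gives a 93.5 kcal/mol barrier in electronic energy above the minimum at the reactant end of the path at B3LYP-D3(BJ)/def2-SVP in the gas phase for the amino member. For the other it gives a 95.1 kcal/mol barrier in electronic energy above the minimum at the reactant end of the path at B3LYP-D3(BJ)/def2-SVP in the gas phase for the hydroxy member.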